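`CS(=O)(=O)[N:4]=[N+:9]=[N-:5].CNC(=O)[CH:3]=[CH2:6]`

Two bonds have to be made, N4-C3 and N5-C6, in `CS(=O)(=O)[N:4]=[N+:9]=[N-:5].CNC(=O)[CH:3]=[CH2:6]>>CNC(=O)[C@H:3]1[N:4](S(C)(=O)=O)[N:9]=[N:5][CH2:6]1`. C3-C6 drops to a single bond. N4-N9 drops to a single bond as well. N9-N5 is drawn double on both sides.

I fix the mapping before anything else. The azide is `CS(=O)(=O)[N:4]=[N+:9]=[N-:5]`. N4 carries the methanesulfonyl group and is bonded to the central N9. N9 has the formal positive charge. N5 is the terminal nitrogen and has the formal negative charge. The alkene is `[CH2:6]=[CH:3]C(=O)NC`. C3 carries the amide carbonyl, and C6 is the methylene end. So the drawing settles which atom meets which: N4 goes to C3, and N5 goes to C6.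

The product is `CNC(=O)[C@@H:3]1[CH2:6][N:5]=[N:9][N:4]1S(C)(=O)=O`, and it holds a ring of five atoms. I walk round it: C3, N4, N9, N5, C6 and back to C3. The azide supplies N4, N9 and N5. The alkene supplies C3 and C6. N4 keeps its sulfonyl group, and C3 keeps its amide group. The sulfur and the amide nitrogen stay outside the ring.

The step drawn here, read from left to right, is a 1,3-dipolar cycloaddition of an azide to an alkene.

Three things are open: where the transition state lies, how high it stands, and how far the bond changes have come there. I need a footing for the numbers. Energies are given in electronic energy at B3LYP-D3(BJ)/def2-SVP in the gas phase and a barrier is counted from the complex of the two partners, unless something else is named. Bond orders are Wiberg bond orders in the IAO basis and charges are IAO charges.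

I start with the two gaps, N4 to C3 and N5 to C6. In the calculation, at 1% of the stretch of the path in which the bonds change, the electronic energy at B3LYP-D3(BJ)/def2-SVP in the gas phase is 8.5 kcal/mol above the complex of the two partners, with N4-C3 at 2.56 Å (bond order 0.05), N5-C6 at 2.59 Å (0.06).

Next I want the top of the climb. Where does the transition state lie? The transition state lies at 45% of the stretch of the path in which the bonds change.

How high does it stand? The calculation arrives at a barrier that comes to 18.5 kcal/mol above the complex of the two partners, in electronic energy at B3LYP-D3(BJ)/def2-SVP in the gas phase. Beside it stands a barrier that comes to 23.2 kcal/mol above the complex of the two partners, in electronic energy at ωB97M-V/def2-TZVP//B3LYP-D3(BJ)/def2-SVP in the gas phase.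

How far have the bond changes come at the transition state? Judged by how far the bond changes have come at the transition state, 37% on average (under 40% early, over 60% late), the transition state is early; the per cent of the stretch says where it lies on the way, which is another measure. The path has a single stage.

I stay with N4-C3 and N5-C6 and go to the close of the stretch. On the computed path, at 99% of the stretch of the path in which the bonds change, the electronic energy at B3LYP-D3(BJ)/def2-SVP in the gas phase is 8.5 kcal/mol below the complex of the two partners, with N4-C3 at 1.61 Å (bond order 0.86), N5-C6 at 1.50 Å (0.98). The path goes on beyond the point at 99% of that stretch: the energy there is still 9.0 kcal/mol above the minimum at the product end of the path. The step carries a reaction energy that comes to -17.5 kcal/mol between the minima at the two ends of the path, in electronic energy at B3LYP-D3(BJ)/def2-SVP in the gas phase.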